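Seeing `COC(=O)[N-:7][N+:4](C)=[CH2:2].C/[CH:3]=[CH:8]\OC(F)(F)F>>COC(=O)[N:7]1[N:4](C)[CH2:2][C@H:8](OC(F)(F)F)[C@@H:3]1C`, the forecaster thought of the ester group on the negative nitrogen N7. As drawn, from left to right, this step is a 1,3-dipolar cycloaddition of an azomethine imine to an alkene. Partner A is `[CH2:2]=[N+:4](C)[N-:7]C(=O)OC`, which bears C2, N4 and N7, and partner B is `C/[CH:3]=[CH:8]\OC(F)(F)F`, which bears C3 and C8.

The drawing alone settles what has to change. The alkene carbons are C3 and C8, and C2 is the methylene end of the dipole. Two bonds form, C2-C8 and N7-C3, while C2-N4 drops to a single bond and C8-C3 drops to a single bond. The product is a five-membered ring with two nitrogens side by side. Its ring nitrogens carry the ester group and a methyl group, and its ring carbons carry a methyl group and the trifluoromethoxy group.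

The forecaster reasoned that the ester group would calm the charge on N7 and make that nitrogen a weaker attacker. It reasoned that C2 would be short of electrons next to the positive N4 and would seek out the alkene. The forecaster judged that the oxygen on C8 would make C3 the nucleophilic carbon, which would favour joining C2 to C3 and not to C8. It argued that the three fluorines would pull on that oxygen and leave the alkene only mildly polarised. A poor electronic match and a cis alkene should both push the barrier up. The methyl group on C3 was thought to add some cost at N7-C3. For the lengths, the forecaster reasoned that C2-C8 should be the shorter contact at the saddle point, since the carbon end would lead while the nitrogen held by the ester would lag. It expected a central transition state overall.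

In the calculation, the path runs in one stage. How long are the two new contacts at the saddle point? The optimised structure has a C2-C8 distance of 2.22 Å at the transition state. The forecast of 2.15 Å for C2-C8 proved 0.07 Å too short, which counts as a hit. The other contact comes in with an N7-C3 distance of 2.28 Å. The forecast of 2.45 Å for N7-C3 proved 0.17 Å too long. At the far end of the path the ring is closed, with a C2-C8 distance of 1.53 Å at the product end of the path and an N7-C3 distance of 1.48 Å.

Lengths are one yardstick, and bond orders are another. The charges are IAO charges and the bond orders are of Wiberg's kind, in the IAO basis, at B3LYP-D3(BJ)/def2-SVP. The saddle point carries a bond order of 0.34 for C2-C8 at the transition state and a bond order of 0.27 for N7-C3. On the two drawn double bonds the structure keeps a bond order of 1.42 for C2-N4 and a bond order of 1.54 for C8-C3. C2-C8 has covered 34% of the way to its product bond order, and N7-C3 has covered 27% of the way to its product bond order. On average the two forming bonds stand at 30% of their change in bond order. On the look of the saddle point as a whole, the blind forecast that the transition state would be central does not hold: this is an early transition state.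

Turning to the orbitals of the two partners, the gap from the HOMO of partner A to the LUMO of partner B at B3LYP-D3(BJ)/def2-SVP, 6.2 eV, is larger than the gap from the HOMO of partner B to the LUMO of partner A at B3LYP-D3(BJ)/def2-SVP, 5.4 eV. The saddle point itself shows a net charge of 0.01 e on partner A at the transition state and a net charge of -0.01 e on partner B at the transition state.

Now the energies. Unless something else is named, barriers are counted from the complex of the two partners and given in free energy (low modes after Grimme, 1 atm), in the gas phase, at ωB97M-V/def2-TZVP//B3LYP-D3(BJ)/def2-SVP. Bending each partner into shape has its price, and the electronic distortion energy of partner A at B3LYP-D3(BJ)/def2-SVP in the gas phase, 9.3 kcal/mol, and that of partner B, 8.8 kcal/mol, are about the same. Against that cost stands an electronic interaction energy of -17.1 kcal/mol between the two distorted partners at the transition state at B3LYP-D3(BJ)/def2-SVP in the gas phase. Over the whole step the calculation has a -37.4 kcal/mol reaction energy between the minima at the two ends of the path, in free energy (low modes after Grimme, 1 atm) at ωB97M-V/def2-TZVP//B3LYP-D3(BJ)/def2-SVP in the gas phase. For the climb to the saddle point, one set of structures, the saddle point and the minima on both sides as optimised at B3LYP-D3(BJ)/def2-SVP, gives a barrier in free energy (low modes after Grimme, 1 atm) above the complex of the two partners in the gas phase of 11.9 kcal/mol at B3LYP-D3(BJ)/def2-SVP, 14.6 kcal/mol at M06-2X/6-311+G(d,p), 13.6 kcal/mol at M06-2X/6-31G(d), 13.4 kcal/mol at ωB97X-D/def2-SVP and 15.7 kcal/mol at ωB97M-V/def2-TZVP. The blind forecast of 22.0 kcal/mol for the barrier in free energy (low modes after Grimme, 1 atm) above the complex of the two partners at ωB97M-V/def2-TZVP//B3LYP-D3(BJ)/def2-SVP in the gas phase proved 6.3 kcal/mol too high.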